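The forecaster could see the structures, the bonds that change, the level, the medium and what was asked; it could see no number of the calculation. The reaction as drawn is `c1cn(cn1)[C:6](=[CH2:5])c1c(OCCc2ccc(Cl)cc2Cl)cccc1.C[N:2]([CH2:3])C>>[C:6](n1ccnc1)([CH2:5][CH2:3][N:2](C)C)c1c(OCCc2c(cc(cc2)Cl)Cl)cccc1`. The change drawn is an attack of a carbon radical at the methylene carbon of a vinyl arene.

What do the drawings say? The dimethylaminomethyl radical carries its unpaired electron on C3, which is bonded to N2. In the substrate, C5 is the methylene end of the double bond, and C6 bears the aryl ring and the imidazole ring. The bond C5-C3 forms and C5-C6 becomes a single bond. In the product, C6 carries the unpaired electron.

How high should the barrier be, and how long should the new bond be at the transition state? The forecaster reasoned that gaining a carbon-carbon single bond at the cost of a pi bond should release much energy, so the transition state should be early, with a long forming bond. It thought the nitrogen lone pair would raise the energy of the radical and favour interaction with the low-lying empty orbital of the alkene. The forecaster concluded that the intrinsic barrier should be small. It reasoned that the aryl ring and the imidazole could not both lie coplanar with the alkene, so that less of the stabilisation of the product radical would be felt at the transition state. It thought the alkoxy group would slightly weaken the match with a nucleophilic radical. The forecaster argued that the barrier counted from the bound partners would exceed one counted from separated species, since some binding would be lost in reaching the geometry for attack. The forecaster inferred one value for the barrier and one length for C5-C3 at the transition state.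

In what follows, barriers count from the two partners' complex, as gas-phase electronic energy. A neural network potential named OrbMol v2 supplied both energies and geometries.

What is the barrier? The calculation returns a 7.5 kcal/mol barrier; the blind forecast of 8.0 kcal/mol for the barrier was 0.5 kcal/mol too high. On the energy balance of the step, the computed result is a reaction energy that comes to -22.4 kcal/mol between the path's two minima. The start is one located arrangement of the partners, in one conformer, which need not be the lowest.

What of the two neighbouring bonds? The double bond of the substrate shows a C5-C6 distance of 1.33 Å at the reactant end, C5-C6 measuring 1.35 Å in the transition structure and C5-C6 measuring 1.49 Å at the path's product end. The link between N2 and the radical carbon shows N2-C3 at 1.37 Å at the start of the path, N2-C3 measuring 1.37 Å in the transition state and N2-C3 measuring 1.45 Å at the product end.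

And the bond that forms? The optimised structures show C5-C3 at 1.54 Å at the product end. Set beside that stands C5-C3 measuring 2.36 Å at the saddle; the forecast of 2.32 Å for C5-C3 proved 0.04 Å too short. The potential imitates ωB97M-V with def2-TZVPD.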